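The bonds to make and break can be read off the drawing `COc1ccc([C:4](=[CH2:2])[CH2:1][S@:7](C)=[O:3])cc1>>COc1ccc([C:4]([CH2:2][O:3][S:7]C)=[CH2:1])cc1`: C2-O3 forms and C1-S7 breaks. S7 stays bonded to O3 and to its methyl group on both sides of the arrow. The alkene shifts as well: C4-C1 rises to a double bond and C2-C4 drops to a single bond. S7-O3 also drops to a single bond. The benzene ring with its methoxy group stands on C4 on both sides, and its bonds stay as drawn. The step drawn here, read from left to right, is a [2,3]-sigmatropic rearrangement of an allylic sulfoxide or selenoxide (the Mislow-Evans type).

The calculation located the saddle point and the minima on both sides at B3LYP-D3(BJ)/def2-SVP in gas phase, and at that saddle point the reacting atoms C1, C2, C4, O3 and S7 form a ring of five atoms. Every other level here is a single point on those same optimised structures. Anyone planning this step wants two numbers. How high is the barrier, and on which side of the arrow does the lower energy lie? And what does each level hand back for those two numbers?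

Unless the sentence names something else, read every energy as electronic energy at B3LYP-D3(BJ)/def2-SVP in the gas phase and every barrier as measured from the reactant at its lowest located minimum. The geometry's own level comes to a barrier that comes to 12.6 kcal/mol above the reactant at its lowest located minimum, in electronic energy at B3LYP-D3(BJ)/def2-SVP in the gas phase. Beside that barrier stands a -10.8 kcal/mol reaction energy between the reactant and the product, each at its lowest located minimum, in electronic energy at B3LYP-D3(BJ)/def2-SVP in the gas phase.

The next single point keeps the functional and changes the basis set. Here the calculation yields a barrier that comes to 14.2 kcal/mol above the reactant at its lowest located minimum, in electronic energy at B3LYP-D3(BJ)/6-31G(d)//B3LYP-D3(BJ)/def2-SVP in the gas phase. The two ends of the step are separated by a -8.4 kcal/mol reaction energy between the reactant and the product, each at its lowest located minimum, in electronic energy at B3LYP-D3(BJ)/6-31G(d)//B3LYP-D3(BJ)/def2-SVP in the gas phase. With B3LYP-D3(BJ)/def2-SVP as the reference, B3LYP-D3(BJ)/6-31G(d)//B3LYP-D3(BJ)/def2-SVP gives a barrier, counted from the reactant at its lowest located minimum, that is 1.6 kcal/mol higher, in electronic energy in the gas phase.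

Now the functional changes, and the basis set is again that of the geometry. This single point returns a barrier that comes to 18.7 kcal/mol above the reactant at its lowest located minimum, in electronic energy at ωB97X-D/def2-SVP//B3LYP-D3(BJ)/def2-SVP in the gas phase. For the two ends it has a -11.6 kcal/mol reaction energy between the reactant and the product, each at its lowest located minimum, in electronic energy at ωB97X-D/def2-SVP//B3LYP-D3(BJ)/def2-SVP in the gas phase. With B3LYP-D3(BJ)/def2-SVP as the reference, ωB97X-D/def2-SVP//B3LYP-D3(BJ)/def2-SVP gives a barrier, counted from the reactant at its lowest located minimum, that is 6.1 kcal/mol higher, in electronic energy in the gas phase.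

The remaining single point keeps that functional and changes the basis set again. The saddle point then stands at a barrier that comes to 26.4 kcal/mol above the reactant at its lowest located minimum, in electronic energy at ωB97X-D/def2-TZVP//B3LYP-D3(BJ)/def2-SVP in the gas phase. The two ends come out with a 2.1 kcal/mol reaction energy between the reactant and the product, each at its lowest located minimum, in electronic energy at ωB97X-D/def2-TZVP//B3LYP-D3(BJ)/def2-SVP in the gas phase. With B3LYP-D3(BJ)/def2-SVP as the reference, ωB97X-D/def2-TZVP//B3LYP-D3(BJ)/def2-SVP gives a barrier, counted from the reactant at its lowest located minimum, that is 13.8 kcal/mol higher, in electronic energy in the gas phase.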